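What did the forecaster have in hand? It had the two structures, the list of bonds that change, the level, the medium and the question. It had no number of the calculation. Two things stay unknown to anyone at this stage: how high the climb is and how far the breaking bond stretches. I start from the same place. The step as drawn: `O=[C:1]1[CH:3]=[C:2](C(F)F)[C@H:7]1Cl>>O=[C:1]=[CH:3]/[C:2](C(F)F)=[CH:7]/Cl`.

The step drawn here, read from left to right, is an electrocyclic ring opening of a cyclobutenone to a vinylketene.

I read the left side. The ring has four atoms: C1, C3, C2 and C7. C1 carries the carbonyl oxygen and is bonded to C3 and C7. C3 bears one hydrogen and is double-bonded to C2. C2 bears the difluoromethyl group. C7 bears the chlorine and closes the ring back to C1. Now the right side. The ring is gone. C1 is the central carbon of the ketene, double-bonded to the oxygen and to C3. C2 is double-bonded to C7. The difluoromethyl group stays on C2, and the chlorine stays on C7. So C1-C7 breaks. C1-C3 rises to a double bond. C2-C7 rises to a double bond. C3-C2 drops to a single bond. No bond forms. I commit to that bookkeeping and move on.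

What would someone make of this with no numbers? The forecaster reasoned that the stretching and twisting of C1-C7 would carry the whole step. It reasoned that the chlorine on C7 would act as a lone-pair donor. It expected the chlorine to turn outward, away from C1. The forecaster judged that the drawn product would come from that outward turn. It expected the chlorine to lower the barrier. The forecaster argued that the difluoromethyl group on C2 would have little effect on the barrier. It also reasoned that the carbonyl would accept electron density from the breaking bond. That should make this opening easier than that of a plain cyclobutene. From all this the forecaster guessed a value for the barrier. It guessed a length for C1-C7 at the transition state too. It reasoned that the open form would gain conjugation and lie below the ring. It concluded that the transition state would be central.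

Now I turn to the calculation. The path has a single stage.

How far has C1-C7 stretched at the top of the path? The calculation has a C1-C7 distance of 1.57 Å at the reactant end of the path and a C1-C7 distance of 2.08 Å at the transition state. The forecast of 2.10 Å for C1-C7 is 0.02 Å longer than the calculated value and counts as a hit.

What do the bonds look like at that point? Charges are IAO charges and bond orders are Wiberg bond orders in the IAO basis, at B3LYP-D3(BJ)/def2-SVP. The optimised structure carries a bond order of 0.42 for C1-C7 at the transition state, a bond order of 1.30 for C1-C3 and a bond order of 1.29 for C2-C7. The remaining bond shows a bond order of 1.43 for C3-C2. C1-C7 has made 56% of its change in bond order. As for its place along the path, the blind forecast that the transition state would be central holds: the saddle point is central.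

Where does the charge sit on the two carbons of the breaking bond? I note C1 with a charge of 0.38 e at the reactant end of the path and C7 with a charge of -0.15 e. Then come C1 with a charge of 0.40 e at the transition state and C7 with a charge of -0.24 e.

Energies are what remain. What follows is electronic energy at ωB97M-V/def2-TZVP on geometries from B3LYP-D3(BJ)/def2-SVP in the gas phase wherever nothing else is named, with each barrier counted from the minimum at the reactant end of the path. The calculation arrives at a reaction energy in electronic energy between the minima at the two ends of the path at ωB97M-V/def2-TZVP//B3LYP-D3(BJ)/def2-SVP in the gas phase that comes to -3.8 kcal/mol.

What of the medium? Going from the gas phase to a conductor-like polarizable continuum model of toluene at B3LYP-D3(BJ)/def2-SVP, in electronic energy, raises the barrier, counted from the minimum at the reactant end of the path, by 1.3 kcal/mol. Going from the gas phase to the SMD (solvation model based on density) continuum model of toluene at B3LYP-D3(BJ)/def2-SVP, in electronic energy, raises the barrier, counted from the minimum at the reactant end of the path, by 1.9 kcal/mol. Going from the gas phase to a conductor-like polarizable continuum model of acetonitrile at B3LYP-D3(BJ)/def2-SVP, in electronic energy, raises the barrier, counted from the minimum at the reactant end of the path, by 2.4 kcal/mol. Going from the gas phase to the SMD (solvation model based on density) continuum model of acetonitrile at B3LYP-D3(BJ)/def2-SVP, in electronic energy, raises the barrier, counted from the minimum at the reactant end of the path, by 3.1 kcal/mol.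

Now the climb itself. With the saddle point and the minima on both sides kept as optimised at B3LYP-D3(BJ)/def2-SVP, the barrier in electronic energy above the minimum at the reactant end of the path in the gas phase comes to 21.3 kcal/mol at B3LYP-D3(BJ)/def2-SVP, 20.3 kcal/mol at B3LYP-D3(BJ)/def2-TZVP, 22.9 kcal/mol at PBE0-D3(BJ)/def2-TZVP, 24.9 kcal/mol at ωB97X-D/def2-TZVP and 24.8 kcal/mol at ωB97M-V/def2-TZVP. The blind forecast of 27.0 kcal/mol for the barrier in electronic energy above the minimum at the reactant end of the path at ωB97M-V/def2-TZVP//B3LYP-D3(BJ)/def2-SVP in the gas phase lies 2.2 kcal/mol over the calculated value.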